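Two bonds have to break in the step `CCOC(=O)[C@@H]1[C@H](C)[C@H:2]2[N:7]=[N:5][C@@H:8]1[CH:4]=[N:9]2>>CCOC(=O)[C@@H]1[C@H](C)[CH:2]=[N:9][CH:4]=[CH:8]1.[N:5]#[N:7]`: C8-N5 and N7-C2. No pair of separate atoms becomes bonded; what is made is extra bond order between atoms already joined. C8-C4 rises to a double bond, C2-N9 rises to a double bond, and N9-C4 drops to a single bond. N5-N7 rises to a triple bond, and this pair of nitrogens leaves as `[N:5]#[N:7]`. In the reactant, C2 and C8 are the bridgeheads of a bicyclic skeleton, joined by three bridges of two atoms each: N7 and N5; N9 and C4; and the two ring carbons that carry the methyl group and the ester group. C8 is bonded to the carbon with the ester group, and C2 to the carbon with the methyl group. The six-membered ring of `CCOC(=O)[C@H]1[CH:8]=[CH:4][N:9]=[CH:2][C@H]1C` holds C2, N9, C4, C8 and these two substituted carbons. As drawn, from left to right, this step is a retro-Diels-Alder loss of dinitrogen from the bridged adduct of an azine and an alkene or allene.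

The saddle point and the minima on both sides were optimised at B3LYP-D3(BJ)/def2-SVP, in the gas phase; every other level here is a single point on those structures. How high is the barrier on these structures, and how far does its value differ from level to level? Unless something else is named, barriers are counted from the reactant at its lowest located minimum and given in electronic energy, in the gas phase, at B3LYP-D3(BJ)/def2-SVP.

The first single-point level differs from the geometry's own in its basis set alone: with B3LYP-D3(BJ)/def2-SVP as the reference, B3LYP-D3(BJ)/6-31G(d)//B3LYP-D3(BJ)/def2-SVP moves the barrier, counted from the reactant at its lowest located minimum, by no more than 0.2 kcal/mol, in electronic energy in the gas phase: the two values count as about the same. The next level has a different functional on that same basis set, and with B3LYP-D3(BJ)/def2-SVP as the reference, M06-2X/6-31G(d)//B3LYP-D3(BJ)/def2-SVP gives a barrier, counted from the reactant at its lowest located minimum, that is 3.5 kcal/mol higher, in electronic energy in the gas phase. The last level keeps that second functional and takes a third basis set: with B3LYP-D3(BJ)/def2-SVP as the reference, M06-2X/def2-TZVP//B3LYP-D3(BJ)/def2-SVP gives a barrier, counted from the reactant at its lowest located minimum, that is 2.6 kcal/mol higher, in electronic energy in the gas phase.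

As for the barriers themselves, level after level on the same structures (the saddle point and the minima on both sides, from B3LYP-D3(BJ)/def2-SVP), the barrier in electronic energy above the reactant at its lowest located minimum in the gas phase reads 9.9 kcal/mol at B3LYP-D3(BJ)/def2-SVP, 9.7 kcal/mol at B3LYP-D3(BJ)/6-31G(d), 13.4 kcal/mol at M06-2X/6-31G(d) and 12.5 kcal/mol at M06-2X/def2-TZVP.

A separate question concerns the two ends of the step: how far apart in energy do the bicyclic reactant and its two products lie? The geometry's own level gives a reaction energy of -28.9 kcal/mol at B3LYP-D3(BJ)/def2-SVP in the gas phase, in electronic energy, between the separate, relaxed molecules of the two sides. Next comes a reaction energy of -26.8 kcal/mol at B3LYP-D3(BJ)/6-31G(d)//B3LYP-D3(BJ)/def2-SVP in the gas phase, in electronic energy, between the separate, relaxed molecules of the two sides. Then comes a reaction energy of -27.2 kcal/mol at M06-2X/6-31G(d)//B3LYP-D3(BJ)/def2-SVP in the gas phase, in electronic energy, between the separate, relaxed molecules of the two sides. The series closes with a reaction energy of -33.6 kcal/mol at M06-2X/def2-TZVP//B3LYP-D3(BJ)/def2-SVP in the gas phase, in electronic energy, between the separate, relaxed molecules of the two sides.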